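The structure to read is `C=CCc1ccc(O)c(-c2cc(CC=C)c[c:4]([C@H:10]3[C@@H:1]([OH:5])[C@:2]([CH3:9])([OH:11])[CH2:3][CH2:6][C@@H:8]3[CH:7](C)C)c2O)c1`. The source of the geometries and energies is OrbMol v2 (a neural network potential). Begin at the far end, where an allyl group sits on a phenol ring whose hydroxyl lies beside the single bond to a second phenol ring. That second ring carries its own allyl group, and its hydroxyl carbon stands between the biaryl bond and C4. From C4 the path crosses into a saturated carbocycle at C10, and this ring, C10-C8-C6-C3-C2-C1, is the moving part. C10 carries the whole biaryl arm, and its neighbour C8 carries the isopropyl group through C7. On the other side, C1 holds hydroxyl O5, C2 holds methyl C9 and hydroxyl O11, and C3 and C6 are plain methylene carbons. The step is a cyclohexane ring moving out of its chair. The drawing leaves several questions open. Which way does each substituent point in the starting chair? Which shape does the ring reach? How deep is the puckering at each point? What does the step cost in energy? Is this chair the lower of the two?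

The chair is the one in which C4 on C10 is equatorial, C7 on C8 is equatorial, C9 on C2 is equatorial, O11 on C2 is axial and O5 on C1 is axial. The two minima are a chair and a twist-boat. The ring's puckering amplitude goes from 0.58 Å in the chair to 0.58 Å in the transition state and to 0.78 Å in the twist-boat. Barriers count from the first minimum, as gas-phase electronic energy. To leave the chair, the ring crosses a barrier of 10.7 kcal/mol. The barrier belongs to a single initial conformer. From the twist-boat the ring faces a barrier of 4.9 kcal/mol for the way back. The step ends 5.8 kcal/mol above its start. The step ends short of the opposite chair, which was left out. Whether this chair is the lower of the two was not computed. The potential was fitted to ωB97M-V with def2-TZVPD.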